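From the structures alone, how close can one come to the barrier and the transition state of this step?

Let us begin with what the forecaster could see: the drawn structures, the bonds that change, the level, the medium and what was asked. Every number of the calculation stayed hidden from it. Here is the step as drawn: `C[Se@:3](=[O:8])[CH2:4][CH2:5]c1ccccc1F>>C[Se:3][OH:8].Fc1ccccc1[CH:5]=[CH2:4]`.

The step drawn here, read from left to right, is a selenoxide syn elimination.

Read the left side slowly. Selenium carries a methyl group, the oxygen O8 and the methylene carbon C4. C4 is joined to C5, and C5 carries the fluorophenyl ring and the hydrogen H5. On the right, the former H5 is bonded to O8, and C4 and C5 belong to the alkene. H5-O8 forms, while H5-C5 and C4-Se3 break. C5-C4 rises to a double bond and Se3-O8 drops to a single bond. The atoms H5, O8, Se3, C4 and C5 make up a ring of five atoms at the transition state.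

Now follow the forecaster's thinking. The forecaster reasoned that O8 would serve as an internal base toward H5. It reasoned that the selenium-carbon bond would be weak and polarizable. The forecaster thought that H5 would be a benzylic hydrogen, and it thought that the developing double bond would gain conjugation with the ring. The fluorine should help a little by acidifying H5. The methyl group on selenium should be a spectator. The forecaster concluded that these effects would lower the barrier. For the geometry, the forecaster pictured H5 roughly midway between C5 and O8. It expected H5-C5 to be stretched considerably and H5-O8 to be still long. The forecaster reasoned that a step close to thermoneutral or exothermic should pass through a roughly midway point. It concluded that the transition state would be central.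

Now turn to the calculation, and start with the moving hydrogen. The saddle point has a single imaginary frequency of 1214i cm-1. Of the stretching of the three forming and breaking bonds in the imaginary mode, H5-C5 makes up 49%, and of the stretching of the three forming and breaking bonds in the imaginary mode, H5-O8 makes up 50%. Of the stretching of the three forming and breaking bonds in the imaginary mode, C4-Se3 makes up 0%.

Next, the geometry of that hydrogen. The calculation starts from H5-C5 measuring 1.11 Å at the reactant end of the path and arrives at H5-C5 measuring 1.35 Å at the transition state. The forecast of 1.35 Å for H5-C5 was exactly right, which counts as a hit.

The hydrogen's new partner is O8. The path ends with H5-O8 measuring 0.97 Å at the product end of the path, and the optimised structure has H5-O8 measuring 1.27 Å at the transition state. Concerning that bond, the forecast of 1.30 Å for H5-O8 was 0.03 Å too long, which counts as a hit.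

The carbon-selenium bond comes next, and here the calculation has C4-Se3 measuring 2.04 Å at the reactant end of the path and then C4-Se3 measuring 2.36 Å at the transition state. The ring itself holds an angle H5-C5-C4-Se3 of -5° at the transition state.

Lengths are one measure of the change, and bond orders are another. Charges are IAO charges and bond orders are Wiberg bond orders in the IAO basis, at B3LYP-D3(BJ)/def2-SVP. The calculated structure has an H5-C5 bond order of 0.46 at the transition state and an H5-O8 bond order of 0.42, beside a C4-Se3 bond order of 0.54. The two remaining bonds of the ring show a C5-C4 bond order of 1.28 and an Se3-O8 bond order of 1.08.

The charges can be followed atom by atom. At selenium the calculation has Se3 with a charge of 1.08 e at the reactant end of the path and then Se3 with a charge of 0.79 e at the transition state. At oxygen it has O8 with a charge of -0.86 e at the reactant end of the path and then O8 with a charge of -0.71 e at the transition state.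

How far has each bond come? H5-C5 has covered 49% of the way to its product bond order, and H5-O8 has covered 47% of the way to its product bond order. C4-Se3 has covered 34% of the way to its product bond order. At the transition state, C4-Se3 is less advanced than H5-C5. The three forming and breaking bonds have made 43% of their change in bond order on average at the transition state, and the structure has a synchronicity of 0.89 at the transition state. On the look of the transition state, the blind forecast that the transition state would be central holds: the transition state is central. Along the whole route, the path has a single stage.

That leaves the height of the climb. Barriers are counted from the reactant at its lowest located minimum; unless something else is named they are given in electronic energy with zero-point energy, in the gas phase, at ωB97M-V/def2-TZVP//B3LYP-D3(BJ)/def2-SVP. Two media can be tried on it. Going from the gas phase to the SMD (solvation model based on density) continuum model of acetonitrile at B3LYP-D3(BJ)/def2-SVP, in electronic energy, raises the barrier, counted from the reactant at its lowest located minimum, by 1.1 kcal/mol. Going from the gas phase to the SMD (solvation model based on density) continuum model of toluene at B3LYP-D3(BJ)/def2-SVP, in electronic energy, moves the barrier, counted from the reactant at its lowest located minimum, by 0.6 kcal/mol, which counts as about the same. Then come the functionals. With the saddle point and the minima on both sides kept as optimised at B3LYP-D3(BJ)/def2-SVP, the barrier in electronic energy with zero-point energy above the reactant at its lowest located minimum in the gas phase comes to 14.4 kcal/mol at B3LYP-D3(BJ)/def2-SVP, 16.8 kcal/mol at B3LYP-D3(BJ)/6-31G(d), 20.3 kcal/mol at M06-2X/def2-TZVP, 22.5 kcal/mol at ωB97X-D/def2-TZVP and 21.3 kcal/mol at ωB97M-V/def2-TZVP. The blind forecast of 21.0 kcal/mol for the barrier in electronic energy with zero-point energy above the reactant at its lowest located minimum at ωB97M-V/def2-TZVP//B3LYP-D3(BJ)/def2-SVP in the gas phase was 0.3 kcal/mol too low, which counts as a hit.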